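Consider the rearrangement `C=[N:9][C@H:7](C)[C:6](C)(O)[OH:3]>>C=[N:9][C@@:6](C)(O)[C@H:7](C)[OH:3]`. Unless something else is named, an energy here is an electronic energy at ωB97M-V/def2-TZVP on geometries from B3LYP-D3(BJ)/def2-SVP in the gas phase, and a barrier is counted from the minimum at the reactant end of the path. What is the barrier of this step, and what are the four distances C6-N9, C7-O3, C6-O3 and C7-N9 at the transition state?

The solution begins with the drawn structures. In the reactant `C=[N:9][C@H:7](C)[C:6](C)(O)[OH:3]` the imine nitrogen N9 sits on C7, and the neighbouring carbon C6 carries a methyl group and two hydroxyl groups, one of them with O3. In the product `C=[N:9][C@@:6](C)(O)[C@H:7](C)[OH:3]` the nitrogen and this hydroxyl group have changed places across the bond that joins the two carbons. Two bonds break, C6-O3 and C7-N9, and two form, C6-N9 and C7-O3. No hydrogen moves. The reacting atoms C6, C7, N9 and O3 make up a ring of four atoms at the transition state.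

How costly should such a double shift be? The forecaster reasoned that all the electron reorganisation has to happen inside this tight array with no outside help. It reasoned that the nitrogen lone pair and the hydroxyl group remaining on C6 could support the bridging arrangement only slightly, so a barrier above those of ordinary ionic steps was expected. The forecaster judged the two sides to be close in energy, so the saddle point should lie about midway. There both bonds at C6 were expected to be stretched to much the same partial length, and the forecaster thought the one to nitrogen would be slightly the longer.

For the energy, the calculation yields a barrier of 97.3 kcal/mol in electronic energy above the minimum at the reactant end of the path at ωB97M-V/def2-TZVP//B3LYP-D3(BJ)/def2-SVP in the gas phase. The blind forecast of 52.0 kcal/mol for the barrier in electronic energy above the minimum at the reactant end of the path at ωB97M-V/def2-TZVP//B3LYP-D3(BJ)/def2-SVP in the gas phase came out 45.3 kcal/mol too low. The two ends of the path are separated by a 0.3 kcal/mol reaction energy in electronic energy between the minima at the two ends of the path at ωB97M-V/def2-TZVP//B3LYP-D3(BJ)/def2-SVP in the gas phase.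

Next comes the geometry of the four-membered array. The optimised saddle point has C6-N9 at 2.36 Å and C7-O3 at 1.95 Å and C6-O3 at 2.06 Å and C7-N9 at 2.16 Å at the transition state. On the new bond to nitrogen, the forecast of 2.05 Å for C6-N9 came out 0.31 Å too short. For the departing hydroxyl oxygen, the forecast of 2.00 Å for C6-O3 came out 0.06 Å too short, which counts as a hit.

How far has each bond come? Here by bond order is meant the Wiberg bond order in the IAO basis, by charge the IAO charge, at B3LYP-D3(BJ)/def2-SVP. In these terms C6-O3 has made 75% of its change in bond order at the transition state, and C7-N9 has made 72% of its change in bond order. For the forming pair, C6-N9 has made 19% of its change in bond order, while C7-O3 has made 36% of its change in bond order.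

In short: a barrier of 97.3 kcal/mol in electronic energy above the minimum at the reactant end of the path at ωB97M-V/def2-TZVP//B3LYP-D3(BJ)/def2-SVP in the gas phase; C6-N9 at 2.36 Å and C7-O3 at 1.95 Å and C6-O3 at 2.06 Å and C7-N9 at 2.16 Å at the transition state.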